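Student: How far would I get on the insertion of `N=[C:9]=[O:3]` into the methoxy bond of `[H]/N=[C:8](\C)[O:1]C` if I had only the drawings, and how high is the barrier?

Let me take you through a forecast that somebody made from the drawings alone, and then through the calculation. The forecaster thought at once of a four-centre exchange and expected such an exchange to be electronically unfavourable. It reasoned that the lone pair on O1 should be a weak nucleophile, because the forecaster pictured it as conjugated with the carbon-nitrogen double bond beside it. O3 was thought to be a poor nucleophile too until C9 has been attacked and the cumulene has bent. The forecaster saw no catalyst and no proton shuttle that could help, so it expected a high barrier. It judged C9 to be the most electrophilic site, so the bond from O1 to C9 should be fairly short at the saddle point. The forecaster expected the contact of O3 with C8 to be the longer of the two new bonds. It argued that C8 could take up O3 in the manner of an addition while keeping some hold on O1. With both new bonds advanced and the cumulene bent, the forecaster concluded that the transition state should be late.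

Now read the labelled reaction yourself: `[H]/N=[C:8](\C)[O:1]C.N=[C:9]=[O:3]>>[H]/N=[C:9](/[O:3]/[C:8](C)=N/[H])[O:1]C`. O1-C9 forms and C8-O3 forms, while C8-O1 breaks. The product `[H]/N=C(\C)O/C(=N/[H])OC` is one molecule, and the reacting atoms form a ring of four atoms at the transition state.

The RGD1 data set reports no path followed from this saddle point at a DFT level; it assigned the saddle point to this reaction with a trained classifier. The saddle point and the energies are the set's: electronic energies at B3LYP-D3/TZVP in the gas phase, each side as the set optimised it, each molecule on its own. Ours, at B3LYP-D3(BJ)/def2-SVP on the set's geometries, are the bond orders (Wiberg, IAO basis) and the IAO charges.

We begin with the geometry of that ring. For the migrating methoxy oxygen the optimised structure has an O1-C9 distance of 1.55 Å at the transition state. On that bond, the forecast of 1.62 Å for O1-C9 was 0.07 Å too long, which counts as a hit. The other new contact shows a C8-O3 distance of 1.91 Å. The forecast of 1.85 Å for C8-O3 was 0.06 Å too short, which counts as a hit. The bond that breaks comes with a C8-O1 distance of 1.81 Å.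

Lengths are one view of the ring, and bond orders are another. On how far each has come: O1-C9 stands at 65% of its change in bond order, and C8-O3 stands at 34% of its change in bond order. For the breaking bond, C8-O1 stands at 59% of its change in bond order. The carbonyl bond of the cumulene has a bond order of 1.36 for C9-O3. Set side by side, on average the three forming and breaking bonds stand at 53% of their change in bond order. As to where the saddle point stands between the two sides, the blind forecast that the transition state would be late does not hold: this is a central transition state.

The energies come at the end. The product side is described by a reaction energy that comes to 5.8 kcal/mol. For the way back the calculation finds a reverse barrier above the product that comes to 51.1 kcal/mol. In the forward direction the data set has a barrier of 57.0 kcal/mol above the separate reactants. Regarding your second question, the blind forecast of 44.0 kcal/mol for the barrier was 13.0 kcal/mol too low.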